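`CC/[N:7]=[C:4](C)/[CH:6]=[C:3](/C)[O:9][C:1](C)=O>>CC[N:7](/[C:4](C)=[CH:6]\[C:3](C)=[O:9])[C:1](C)=O`

`C[C:1](=O)[O:9]/[C:3](C)=[CH:6]\[C:4](C)=[N:7]\c1ccco1>>C[C:1](=O)[N:7](c1ccco1)/[C:4](C)=[CH:6]\[C:3](C)=[O:9]`

Taken from left to right as drawn, each of the two reactions is a 1,5-shift of an acyl group from oxygen to nitrogen.

Both members share one skeleton: a five-atom chain of N7, C4, C6, C3 and O9, with a methyl group on C4, a methyl group on C3 and a hydrogen on C6, plus an acetyl group whose carbonyl carbon is C1. On the left-hand side of each reaction stands an open chain with the acetyl group on O9. On the right-hand side stands a ketone at C3, with the acetyl group on N7. The right-hand side has the new bond N7-C1, and O9-C1 is gone. Along the chain, N7-C4 drops to a single bond, C4-C6 rises to a double bond, C6-C3 drops to a single bond and C3-O9 rises to a double bond. The one group that is changed stands on N7. The ethyl member carries an ethyl group there. The 2-furyl member carries a 2-furyl group, a five-membered ring of four carbons and one oxygen, joined to N7 through the ring carbon next to that oxygen. On both sides this group sits directly on an atom whose bonds change: on the left-hand side on N7 with its double bond to C4, on the right-hand side on N7 with its single bonds to C1 and C4.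

The level B3LYP-D3(BJ)/def2-SVP and electronic energy are common to the four reaction energies; reaction energies are ranked with their signs, the more negative being the lower, and not ranked at 1.0 kcal/mol or less apart; reactants and products keep their gas-phase structures, and the solvent model is applied to these in a single-point calculation; both reaction energies are defined alike: the difference between the reactant and the product, each at its lowest located minimum, with the left-hand side subtracted.

For the reaction energy in the gas phase the calculation returns -11.5 kcal/mol for the ethyl member and -4.7 kcal/mol for the 2-furyl member; the ethyl member's reaction energy is the lower of the two, by 6.8 kcal/mol.

The ethyl member has a reaction energy of -14.0 kcal/mol in a conductor-like polarizable continuum model of acetonitrile, the 2-furyl member one of -5.0 kcal/mol; the ethyl member's reaction energy is the lower of the two, by 9.0 kcal/mol.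

The 2-furyl member's reaction energy less the ethyl member's equals the energy of an exchange on paper, in which the 2-furyl member's reaction runs forwards and the ethyl member's backwards.

From the gas phase to the conductor-like model of acetonitrile, -2.5 kcal/mol is the shift of the ethyl member's reaction energy and -0.3 kcal/mol that of the 2-furyl member's; with its sign, the difference is +6.8 kcal/mol before and +9.0 kcal/mol after the change, 2.2 kcal/mol apart.

From 148 reactions of this class 169 pairs were formed and counted: the median sizes are 2.0 kcal/mol for the shift of a reaction energy and 1.1 kcal/mol for the change of a difference; in eight pairs out of ten the change stays at 2.2 kcal/mol or less; of 108 pairs with a lower member in the gas phase, that member is still the lower in the conductor-like model of acetonitrile in 82, the other one in 2, and the call is too close in 24; the pairs counted for the class include this pair.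

Given a further pair from this class, carry the difference in the gas phase over unchanged; eight times out of ten the difference in the conductor-like model of acetonitrile lies within 2.2 kcal/mol of that; the ranking is kept in 82 of 108 ranked pairs; a difference changes by 1.1 kcal/mol in the median, a reaction energy on its own shifts by 2.0 kcal/mol: more, though not twice as much; agreement between the two settings is counted; the accuracy of the continuum model is a separate matter.

The rule, applied to this pair, misses by 2.2 kcal/mol, within the 2.2 kcal/mol allowed; the ranking is the same both times: the ethyl member lies lower in the gas phase and in the conductor-like model of acetonitrile.

How often such an estimate holds was counted on some computed cases of the class; for further cases it may hold less often.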